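Two bonds have to be made in `C[C:7]#[N+:2][CH2-:3].Fc1ccc([C:6]#[CH:1])cc1>>C[C:7]1=[N:2][CH2:3][CH:1]=[C:6]1c1ccc(F)cc1`: C7-C6 and C3-C1. Nothing on the drawing has to be broken outright. C6-C1 is a triple bond in the alkyne on the left and a double bond in the product on the right, and C7-N2 likewise goes from a triple bond to a double bond. On the left, N2 carries a formal positive charge and C3 a formal negative one, and the product carries no formal charges. C3 is the methylene end of the first molecule and C7 is the carbon with the methyl group. In the alkyne, C6 carries the fluorophenyl ring and C1 is the terminal carbon with its hydrogen. The product is a five-membered ring holding one nitrogen, with the methyl group and the fluorophenyl ring on neighbouring ring carbons.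

The step drawn here, read from left to right, is a 1,3-dipolar cycloaddition of a nitrile ylide to an alkyne.

How high is the saddle point on the way from the two molecules to that ring? How far does that number differ from one level of theory to the next? And how much energy lies between the two sides of the equation?

The level is B3LYP-D3(BJ)/def2-SVP in the gas phase, the energies are given in electronic energy and a barrier is counted from the separated molecules, unless something else is named. The saddle point and the minima on both sides were optimised at that level, and every other level here is a single point on those geometries.

Take the single points in the order of their names: one functional with two basis sets, then a second functional. From B3LYP-D3(BJ)/def2-SVP to M06-2X/6-31G(d)//B3LYP-D3(BJ)/def2-SVP the barrier, counted from the separated molecules, rises by 1.1 kcal/mol; both barriers are in electronic energy in the gas phase. Next comes the second basis set. From B3LYP-D3(BJ)/def2-SVP to M06-2X/def2-TZVP//B3LYP-D3(BJ)/def2-SVP the barrier, counted from the separated molecules, rises by 3.1 kcal/mol; both barriers are in electronic energy in the gas phase. Last comes the second functional. From B3LYP-D3(BJ)/def2-SVP to ωB97M-V/def2-TZVP//B3LYP-D3(BJ)/def2-SVP the barrier, counted from the separated molecules, rises by 2.9 kcal/mol; both barriers are in electronic energy in the gas phase.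

Now the barriers themselves. On the optimised geometries the two molecules face a 4.5 kcal/mol barrier above the separated molecules, in electronic energy at B3LYP-D3(BJ)/def2-SVP in the gas phase. The first single point puts in its place a 5.6 kcal/mol barrier above the separated molecules, in electronic energy at M06-2X/6-31G(d)//B3LYP-D3(BJ)/def2-SVP in the gas phase. With the second, the saddle point stands at a 7.6 kcal/mol barrier above the separated molecules, in electronic energy at M06-2X/def2-TZVP//B3LYP-D3(BJ)/def2-SVP in the gas phase. The third single point has a 7.4 kcal/mol barrier above the separated molecules, in electronic energy at ωB97M-V/def2-TZVP//B3LYP-D3(BJ)/def2-SVP in the gas phase.

The other end of the path takes the same four levels, with the two starting molecules on one side and the ring on the other. The starting figure is a reaction energy that comes to -92.0 kcal/mol between the separate, relaxed molecules of the two sides, in electronic energy at B3LYP-D3(BJ)/def2-SVP in the gas phase. The first single point has a reaction energy that comes to -99.1 kcal/mol between the separate, relaxed molecules of the two sides, in electronic energy at M06-2X/6-31G(d)//B3LYP-D3(BJ)/def2-SVP in the gas phase. The second brings a reaction energy that comes to -91.1 kcal/mol between the separate, relaxed molecules of the two sides, in electronic energy at M06-2X/def2-TZVP//B3LYP-D3(BJ)/def2-SVP in the gas phase. The third closes the list with a reaction energy that comes to -95.9 kcal/mol between the separate, relaxed molecules of the two sides, in electronic energy at ωB97M-V/def2-TZVP//B3LYP-D3(BJ)/def2-SVP in the gas phase.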